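The ring of atoms in which the bonds change is assembled from the two molecules of this reaction: `FC(F)(F)[C:7]([CH:9]=[CH2:8])=[O:5].C1CO[CH:2]=[CH:6]C1>>FC(F)(F)[C:7]1=[CH:9][CH2:8][C@H:6]2CCCO[C@H:2]2[O:5]1`.

As drawn, from left to right, this step is a hetero-Diels-Alder reaction of a heterodiene with an alkene.

What does each molecule bring to that ring? The open-chain molecule brings four atoms in a row: O5, C7, C9 and C8. C7-O5 and C8-C9 are double bonds, and C9-C7 is a single bond between them. C7 bears the trifluoromethyl group, C9 one hydrogen, and C8 two hydrogens as a methylene end. The other molecule is a six-membered ring with one oxygen, and it brings the two atoms of its double bond C6-C2. C2 bears the ring oxygen and one hydrogen; C6 bears a ring methylene and one hydrogen.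

Which bonds change? C8-C6 forms, and O5-C2 forms. C7-O5, C8-C9 and C6-C2 each drop to a single bond, and C9-C7 rises to a double bond. At the saddle point the reacting atoms stand in a ring of six atoms, endo.

What is new in the product? A second six-membered ring, fused to the old one at C6-C2, with C2 now bearing two oxygens.

In this class two molecules meet at the saddle point; level, geometries and harmonic frequencies: B3LYP-D3(BJ)/def2-SVP, gas phase; both barriers count from the separated molecules. The energy that vibrations keep at absolute zero, the zero-point energy, differs between starting point and saddle point: that difference is added to the electronic barrier. +1.7 kcal/mol: that is the correction of this step, whose barrier is 9.6 kcal/mol in electronic energy and 11.3 kcal/mol with zero-point energy. Four in five of 153 counted steps of the class show a correction from +1.4 kcal/mol to +2.0 kcal/mol, median +1.7 kcal/mol; this step's correction lies inside that range. With 1.7 kcal/mol added, the electronic barrier met the barrier with zero-point energy within 0.3 kcal/mol in at least four of five counted steps; the same serves for a further step of the class. Here: 11.3 kcal/mol by the sum, 11.3 kcal/mol by the calculation: 0.0 kcal/mol apart, inside the margin.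

How often such an estimate holds was counted on some computed cases of the class; for further cases it may hold less often.

This step's electronic barrier is better taken from ωB97M-V/def2-TZVP, which on the same geometries gives 17.1 kcal/mol.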